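How does this bicyclic compound lose its dinitrogen, and how high is the barrier on the way?

Let us take it slowly and start at the reactant end, with every bond as drawn: `C[C@H]1[C@H](S(C)(=O)=O)[C@@H:1]2[CH:7]=[N:2][C@H:6]1[N:5]=[N:8]2`. C1 and C6 are the two bridgeheads, and three bridges of two atoms each run between them. One bridge is C7 and N2, joined by a double bond, with C7 on C1 and N2 on C6. A second bridge is N8 and N5, also joined by a double bond, with N8 on C1 and N5 on C6. The third bridge is made of two saturated carbons: the one on C1 carries the methylsulfonyl group, and the one on C6 carries a methyl group. Each pair of bridges makes a six-membered ring.

Now the whole change as drawn: `C[C@H]1[C@H](S(C)(=O)=O)[C@@H:1]2[CH:7]=[N:2][C@H:6]1[N:5]=[N:8]2>>C[C@H]1[C@H](S(C)(=O)=O)[CH:1]=[CH:7][N:2]=[CH:6]1.[N:8]#[N:5]`. As drawn, from left to right, this step is a retro-Diels-Alder loss of dinitrogen from the bicyclic adduct of an azine and an alkene.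

Compare the two sides atom by atom. Two bonds break, C1-N8 and N5-C6, and N8 and N5 leave as `[N:8]#[N:5]`. N8-N5 rises to a triple bond. C1-C7 rises to a double bond, N2-C7 drops to a single bond, and C6-N2 rises to a double bond. What stays behind is `C[C@@H]1C=NC=C[C@H]1S(C)(=O)=O`, a ring of six atoms that still carries both groups. The path runs in one stage.

We need two conventions for the walk along that path. Unless something else is named, an energy here is an electronic energy at B3LYP-D3(BJ)/def2-SVP in the gas phase, and a barrier is counted from the minimum at the reactant end of the path. Likewise, bond orders are Wiberg bond orders in the IAO basis and charges are IAO charges.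

Keep your eye on C1-N8 and N5-C6, the two bonds that break. The point at 25% of the stretch of the path in which the bonds change has an electronic energy at B3LYP-D3(BJ)/def2-SVP in the gas phase of 6.7 kcal/mol above the minimum at the reactant end of the path, with 1.87 Å for C1-N8 (bond order 0.57), 1.73 Å for N5-C6 (0.65).

Where does the transition state lie? The transition state is reached at 26% of the stretch of the path in which the bonds change. How high is it? The climb comes out as a barrier of 6.8 kcal/mol in electronic energy above the minimum at the reactant end of the path at B3LYP-D3(BJ)/def2-SVP in the gas phase. Beside it stands a barrier of 10.6 kcal/mol in electronic energy above the minimum at the reactant end of the path at ωB97M-V/def2-TZVP//B3LYP-D3(BJ)/def2-SVP in the gas phase. Is that transition state early or late? Early or late is judged here by the bond orders: on average the two breaking bonds have come 37% of their way at the transition state (early under 40%, late over 60%), which makes it early; the place on the way, in per cent of the stretch, is a second measure.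

Now pass the transition state and look at C1-N8 and N5-C6 once more. The point at 99% of the stretch of the path in which the bonds change has an electronic energy at B3LYP-D3(BJ)/def2-SVP in the gas phase of 21.9 kcal/mol below the minimum at the reactant end of the path, with 2.54 Å for C1-N8 (bond order 0.05), 2.50 Å for N5-C6 (0.05). At 99% of that stretch the path is not yet at its end: the energy there lies 10.6 kcal/mol above the minimum at the product end of the path. The step has a -32.5 kcal/mol reaction energy in electronic energy between the minima at the two ends of the path at B3LYP-D3(BJ)/def2-SVP in the gas phase.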